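Which end of `C=[N+]=[N-]` bonds to which carbon of `CC(C)=COC(C)C`?

In labelled form, `[CH2:7]=[N+:2]=[N-:6]` is a chain of C7, N2 and N6, with a formal positive charge on N2 and a formal negative charge on N6. The partner, `CC(C)O[CH:8]=[C:5](C)C`, holds a double bond between C8 and C5. C8 carries one hydrogen and the oxygen of an isopropyl ether group, and C5 carries two methyl groups. The two ends of the chain differ and the two ends of the double bond differ, so two pairings exist. Either way, one new bond starts from C7, one starts from N6, and a ring of five atoms closes.

The methyl-bearing carbon at nitrogen path is drawn as `[CH2:7]=[N+:2]=[N-:6].CC(C)O[CH:8]=[C:5](C)C>>CC(C)O[C@@H:8]1[CH2:7][N:2]=[N:6][C:5]1(C)C`. Here C7-C8 and N6-C5 form. In the product `CC(C)O[C@@H:8]1[CH2:7][N:2]=[N:6][C:5]1(C)C`, C5 with its two methyl groups is joined to N6, and the oxygen-bearing C8 is joined to the methylene carbon C7.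

The methyl-bearing carbon at carbon path is drawn as `[CH2:7]=[N+:2]=[N-:6].CC(C)O[CH:8]=[C:5](C)C>>CC(C)O[C@H:8]1[N:6]=[N:2][CH2:7][C:5]1(C)C`. Here C7-C5 and N6-C8 form. In the product `CC(C)O[C@H:8]1[N:6]=[N:2][CH2:7][C:5]1(C)C`, the oxygen-bearing C8 is joined to N6, and C5 with its two methyl groups is joined to the methylene carbon C7. On both paths C7-N2 drops to a single bond, and the bond between C8 and C5 drops to a single bond too. The fork therefore lies entirely in the pairing of the ends, and the atoms in the two rings are the same atoms in a different sequence.

Three things are open. What do the two saddle points look like? What barrier does each path have from the same separated molecules? And what do the two ring products come to in energy?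

Take the saddle points. By bond order is meant the Wiberg bond order in the IAO basis, at B3LYP-D3(BJ)/def2-SVP. At each one the reacting atoms form a ring of five atoms, and two readings describe it: the distance across each new bond, and the progress of that bond toward its value in the product.

The pairing of C7 with C8 and of N6 with C5 shows 2.22 Å for C7-C8 and 2.30 Å for N6-C5 at the transition state of the methyl-bearing carbon at nitrogen path. In bond order, C7-C8 has covered 36% of the way to its product bond order, and N6-C5 has covered 29% of the way to its product bond order.

The rival pairing has 2.21 Å for C7-C5 and 2.36 Å for N6-C8 at the transition state of the methyl-bearing carbon at carbon path. In bond order, C7-C5 has covered 36% of the way to its product bond order, and N6-C8 has covered 29% of the way to its product bond order.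

Where do these saddle points stand along their paths? In the calculation, the transition state is early in both paths.

Now the heights, and with them the conventions of every energy here. The level is ωB97M-V/def2-TZVP//B3LYP-D3(BJ)/def2-SVP in the gas phase, the energies are given in electronic energy and a barrier is counted from the separated molecules, unless something else is named. From that common zero, the barrier in electronic energy above the separated molecules at ωB97M-V/def2-TZVP//B3LYP-D3(BJ)/def2-SVP in the gas phase on the methyl-bearing carbon at carbon path, 21.6 kcal/mol, and that on the methyl-bearing carbon at nitrogen path, 21.2 kcal/mol, are about the same.

How wide is the gap between the two? The barrier in electronic energy above the separated molecules at ωB97M-V/def2-TZVP//B3LYP-D3(BJ)/def2-SVP in the gas phase of the methyl-bearing carbon at nitrogen path and that of the methyl-bearing carbon at carbon path lie 0.4 kcal/mol apart, which counts as about the same.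

Is there a verdict on the fork from the opening question? The methyl-bearing carbon at nitrogen path and the methyl-bearing carbon at carbon path lie too close to name a winner.

What of the two rings at the far end of each path? Both products keep the five-membered ring and the nitrogen-nitrogen double bond as drawn, and they differ in which atoms flank it. For these two products, the reaction energy in electronic energy between the separate, relaxed molecules of the two sides at ωB97M-V/def2-TZVP//B3LYP-D3(BJ)/def2-SVP in the gas phase on the methyl-bearing carbon at carbon path, -37.4 kcal/mol, and that on the methyl-bearing carbon at nitrogen path, -37.3 kcal/mol, are about the same.

One question remains: how do the barriers read at the level that supplied the geometries? There, the barrier in electronic energy above the separated molecules at B3LYP-D3(BJ)/def2-SVP in the gas phase on the methyl-bearing carbon at carbon path, 17.4 kcal/mol, and that on the methyl-bearing carbon at nitrogen path, 17.8 kcal/mol, are about the same.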